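`COC(=O)O[C:9]([CH2:1][O:4][CH:2]=[CH2:5])=[CH2:6]`

In this rearrangement the bond C5-C6 has to form and the bond O4-C1 has to break. Four further bonds change in the same step: C2-O4 rises to a double bond, C1-C9 rises to a double bond, C5-C2 drops to a single bond and C9-C6 drops to a single bond.

The reactant is `C=COCC(=C)OC(=O)OC`, an open chain with no ring in it; with its labels it reads `COC(=O)O[C:9]([CH2:1][O:4][CH:2]=[CH2:5])=[CH2:6]`. Its methylene end C6 is joined by a double bond to C9. C9 carries two further substituents: a methyl carbonate group, attached through an oxygen atom, and the methylene carbon C1. C1 is bonded to the ether oxygen O4, and O4 is bonded to C2. C2 carries one hydrogen and is joined by a double bond to C5, a second methylene end. The two carbons that become bonded, C5 and C6, each carry two hydrogens and no other group. The methyl carbonate group is the one substituent on the reacting atoms, and it stands on C9, the central carbon of the unit made up of C1, C9 and C6. At the transition state the reacting atoms form a boat-shaped ring of six atoms, running C1, O4, C2, C5, C6, C9 and back to C1.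

The product is `C=C(CCC=O)OC(=O)OC`, labelled `COC(=O)O[C:9](=[CH2:1])[CH2:6][CH2:5][CH:2]=[O:4]`, and it is again an open chain. C2 and O4 now make up an aldehyde group at one end of the chain, and C2 keeps its hydrogen. C5 and C6 are two neighbouring methylene carbons that link the aldehyde carbon to C9. The methyl carbonate group remains on C9, through the same oxygen atom. C1 is now the methylene end of the product, joined to C9 by a double bond. O4, the ether oxygen of the reactant, is the aldehyde oxygen of the product.

As drawn, this reaction is a Claisen-type [3,3]-sigmatropic rearrangement of an allyl vinyl or allyl aryl ether, sulfide or amine; a card of that class is counted over 54 such reactions that we have computed ourselves, each with a path that joins its two ends; all of them are computed here along the path that passes through a boat-shaped saddle point, and start from a 5-substituted allyl vinyl ether. The level is ωB97M-V/def2-TZVP//B3LYP-D3(BJ)/def2-SVP in the gas phase, the energies are electronic, and a barrier counts from the minimum at the reactant end of the path. From 33.5 kcal/mol to 37.6 kcal/mol run the middle eight tenths of the card's barriers; the median of all is 35.9 kcal/mol. As an estimate for a member left out, the median of the others has a mean absolute error of 1.3 kcal/mol; for 83% of the members it lies within two kcal/mol. Made without this reaction, the estimate is 35.8 kcal/mol. Computed for this reaction itself, the barrier is 36.9 kcal/mol. This barrier lies inside the span in which eight of ten of the card's barriers lie. The estimate came out 1.1 kcal/mol too low, a miss about as large as the card's mean error of 1.3 kcal/mol. At the saddle point, for C5-C6 eight of ten of the card's reactions have 2.31 Å to 2.43 Å, the card estimates 2.38 Å, and the calculation gives 2.36 Å; for O4-C1 eight of ten of the card's reactions have 1.87 Å to 1.97 Å, the card estimates 1.94 Å, and the calculation gives 1.92 Å. Judged by how far the bond changes have come, the transition state is central.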